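`c1ccc(Oc2cc[c:9]([N:2]=[N+:3]=[N-:8])[n:1]c2)cc1`

Notes to self on this one, drawing first: an azide group sits on C9 of a pyridine ring, and the ring nitrogen N1, which carries no substituent, is the direct neighbour of C9, as in `c1ccc(Oc2cc[c:9]([N:2]=[N+:3]=[N-:8])[n:1]c2)cc1>>c1ccc(Oc2cc[c:9]3[n:2][n:3][n:8][n:1]3c2)cc1`. The step drawn here, read from left to right, is an azide-tetrazole ring closure.

Left side: a neutral pyridine with two substituents. The azide is a chain of three nitrogens. N2 is bonded to C9, N3 is the middle atom and carries a formal plus charge, and N8 is the terminal atom and carries a formal minus charge. The other substituent is a phenoxy group, whose oxygen links a phenyl ring to the pyridine carbon para to C9. That carbon is one ring atom away from N1, with a hydrogen-bearing ring carbon between them.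

Right side: a neutral fused bicycle with no formal charges anywhere, and the same atoms as the left side, so the two molecules are isomers. The tetrazole ring is the five-membered ring made of C9, N2, N3, N8 and N1: four nitrogens and one carbon. It shares C9 and N1 with the six-membered ring.

Bond changes as drawn: N1-N8 forms, joining the terminal azide nitrogen to the ring nitrogen. N1 now has three ring bonds, to C9, to N8 and to its ring carbon. C9-N2, drawn single on the left, gains double-bond character. No bond is drawn as broken.

Both levels are run on one set of geometries, from B3LYP-D3(BJ)/def2-SVP; all energies are electronic energies in the gas phase; a reaction energy is the difference between the reactant and the product, each at its lowest located minimum. This step's reaction energy is -2.1 kcal/mol at M06-2X/def2-TZVP and -4.8 kcal/mol at ωB97M-V/def2-TZVP; that is a shift of -2.7 kcal/mol. For this class (401 counted steps), the median shift is -2.4 kcal/mol and eight of ten fall between -2.9 kcal/mol and -2.2 kcal/mol; this step, one of those counted, lies inside that span. With a further step of this class in hand, the estimate of the reaction energy at ωB97M-V/def2-TZVP is the value at M06-2X/def2-TZVP less 2.4 kcal/mol, allowing 0.5 kcal/mol, as far as that span reaches from the median; that margin is on the change of level alone. This step by the rule: -2.1 kcal/mol less 2.4 kcal/mol comes to -4.5 kcal/mol; the value computed at ωB97M-V/def2-TZVP is -4.8 kcal/mol; the difference, 0.3 kcal/mol, is inside the margin.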